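Question: for the endo addition of `[CH2:9]=[CH:1]C=O` to `CS[c:7]1[cH:5][cH:8][cH:2]o1`, with the aldehyde group s-cis to the reacting double bond beside it, what does "the barrier" amount to in each kind of energy and at each level of theory?

Answer. Two bonds have to be made: C7-C1 forms and C2-C9 forms. Nothing is broken outright. C7-C5 drops to a single bond, C8-C2 drops to a single bond and C1-C9 drops to a single bond, while C5-C8 rises to a double bond. The labelled reaction is `CS[c:7]1o[cH:2][cH:8][cH:5]1.O=C[CH:1]=[CH2:9]>>CS[C@:7]12O[C@H:2]([CH:8]=[CH:5]1)[CH2:9][C@@H:1]2C=O`. C7 carries the methylthio group and C1 carries the aldehyde group, so these two substituted carbons become neighbours in `CS[C@]12C=C[C@H](C[C@@H]1C=O)O2`. At the transition state the reacting atoms form a ring of six atoms. How high is this one saddle point, and how does the figure depend on what is counted?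

A convention comes before any value: the level is ωB97M-V/def2-TZVP//B3LYP-D3(BJ)/def2-SVP in the gas phase and the energies are given in electronic energy, unless something else is named; a barrier is counted from the separated molecules. The calculation finds a barrier in electronic energy above the separated molecules at ωB97M-V/def2-TZVP//B3LYP-D3(BJ)/def2-SVP in the gas phase that comes to 15.6 kcal/mol.

Now the kind of energy, one correction at a time. With the vibrational ground level included, going from electronic energy to electronic energy with zero-point energy at B3LYP-D3(BJ)/def2-SVP in the gas phase raises the barrier, counted from the separated molecules, by 1.6 kcal/mol. The enthalpy of activation is the difference in heat content, thermal energy included, between the saddle point and the reactants. For this step, going from electronic energy to enthalpy at B3LYP-D3(BJ)/def2-SVP in the gas phase moves the barrier, counted from the separated molecules, by 0.8 kcal/mol, which counts as about the same. The computed value is a barrier in enthalpy above the separated molecules at ωB97M-V/def2-TZVP//B3LYP-D3(BJ)/def2-SVP in the gas phase that comes to 16.4 kcal/mol. The next kind is the free energy, and here going from electronic energy to free energy (harmonic, 1 atm) at B3LYP-D3(BJ)/def2-SVP in the gas phase raises the barrier, counted from the separated molecules, by 14.5 kcal/mol. That leaves a barrier in free energy (harmonic, 1 atm) above the separated molecules at ωB97M-V/def2-TZVP//B3LYP-D3(BJ)/def2-SVP in the gas phase that comes to 30.1 kcal/mol. What does the treatment of the low modes do to it? The answer is a barrier in free energy (low modes after Grimme, 1 atm) above the separated molecules at ωB97M-V/def2-TZVP//B3LYP-D3(BJ)/def2-SVP in the gas phase that comes to 30.5 kcal/mol. With the other standard state the same treatment yields a barrier in free energy (low modes after Grimme, 1 M) above the separated molecules at ωB97M-V/def2-TZVP//B3LYP-D3(BJ)/def2-SVP in the gas phase that comes to 28.7 kcal/mol.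

Now the level of theory, with the structures kept as they are: on the geometries optimised at B3LYP-D3(BJ)/def2-SVP, the saddle point's and those of the minima on both sides, the barrier in electronic energy above the separated molecules in the gas phase comes to 9.1 kcal/mol at B3LYP-D3(BJ)/def2-SVP, 6.6 kcal/mol at PBE0-D3(BJ)/def2-SVP, 9.3 kcal/mol at PBE0-D3(BJ)/def2-TZVP, 13.0 kcal/mol at ωB97X-D/def2-SVP and 15.6 kcal/mol at ωB97M-V/def2-TZVP. Each can be held against the level of the geometry. To begin, set against B3LYP-D3(BJ)/def2-SVP, PBE0-D3(BJ)/def2-SVP//B3LYP-D3(BJ)/def2-SVP lowers the barrier, counted from the separated molecules, by 2.6 kcal/mol, both in electronic energy in the gas phase. With the other basis, set against B3LYP-D3(BJ)/def2-SVP, PBE0-D3(BJ)/def2-TZVP//B3LYP-D3(BJ)/def2-SVP moves the barrier, counted from the separated molecules, by 0.2 kcal/mol, which counts as about the same, both in electronic energy in the gas phase. Finally, set against B3LYP-D3(BJ)/def2-SVP, ωB97X-D/def2-SVP//B3LYP-D3(BJ)/def2-SVP raises the barrier, counted from the separated molecules, by 3.8 kcal/mol, both in electronic energy in the gas phase.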